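The bonds to be made and broken are those between the labelled atoms of `COC(=O)O[C:6]1=[C:7](Cl)[C:1](=[O:9])[C:4](=[O:3])[O:8]1>>COC(=O)O[C:6]([C:7](Cl)=[C:1]=[O:9])=[O:8].[C-:4]#[O+:3]`. The step drawn here, read from left to right, is a loss of carbon monoxide from a furan-2,3-dione to an alpha-oxoketene. Two bonds break, O8-C4 and C4-C1, and no bond forms between atoms that are apart in the reactant. Both breaking bonds end at C4, so this one carbon leaves the ring with its oxygen O3. The reactant is built on a five-membered ring of O8, C6, C7, C1 and C4. O8 is the ring oxygen, bonded to C6 and to C4. C1 and C4 are adjacent carbonyl carbons: C1 bears O9 and C4 bears O3, each outside the ring. C6 and C7 are joined by the ring's carbon-carbon double bond. C7 bears a chlorine atom, and C6 bears the methoxycarbonyloxy group, attached through one of its oxygen atoms. Neither substituent changes its point of attachment, and the bonds inside the methoxycarbonyloxy group stand as drawn on both sides of the reaction. Breaking O8-C4 and C4-C1 opens the ring and releases C4 and O3 as carbon monoxide, in which C4-O3 rises to a triple bond. In the open-chain product, O8-C6 rises to a double bond, which makes C6 a carbonyl carbon, and C7-C6 drops to a single bond. C1-C7 rises to a double bond, which gives the new ketene unit: C7 with its chlorine atom, doubly bonded to C1, and C1 still bearing O9. The geometries come from B3LYP-D3(BJ)/def2-SVP; the barriers, electronic energies in the gas phase, count from the reactant at its lowest located minimum. This step's barrier reads 21.2 kcal/mol at B3LYP-D3(BJ)/def2-SVP and 18.3 kcal/mol at B3LYP-D3(BJ)/def2-TZVP, a move by -2.9 kcal/mol. The class's own record, 219 steps computed alike: a median move of -3.4 kcal/mol, eight of ten from -4.3 kcal/mol to -2.9 kcal/mol: this step lies at the upper edge of that span. For a next step of this class computed alike: add the class's median to the barrier at B3LYP-D3(BJ)/def2-SVP and allow for 0.9 kcal/mol: so near the sum came to the barrier at B3LYP-D3(BJ)/def2-TZVP in eight of ten or more of these steps. This step's own sum, 17.8 kcal/mol, misses its barrier at B3LYP-D3(BJ)/def2-TZVP by 0.5 kcal/mol: within the allowance.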